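Student: Which bonds have to change to take `CO[C:8]1=[CH:2][CH2:5][S:9](=O)(=O)[CH2:4][CH:3]=[CH:10]1>>CO/[C:8]([CH:2]=[CH2:5])=[CH:10]/[CH:3]=[CH2:4].O=[S:9]=O` from left to right?

Tutor: Two bonds have to break, C5-S9 and C4-S9. As drawn, from left to right, this step is a cheletropic loss of sulfur dioxide from a 2,7-dihydrothiepine 1,1-dioxide to a hexa-1,3,5-triene whose middle double bond is cis along the chain.

Start with the left side. The reactant `CO[C:8]1=[CH:2][CH2:5][S:9](=O)(=O)[CH2:4][CH:3]=[CH:10]1` is a seven-membered ring of six carbons and one sulfur. Its sulfur, S9, carries two oxygens and is bonded to the methylene carbons C5 and C4. The two double bonds of the ring are C2-C8 and C10-C3, and a methoxy group stands on C8.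

The right side holds two molecules. The first is `[CH2:4]=[CH:3]/[CH:10]=[C:8](\[CH:2]=[CH2:5])OC`, an open chain of six carbons that runs C5, C2, C8, C10, C3, C4, with the methoxy group on C8. The second is `O=[S:9]=O`, sulfur dioxide, made up of S9 and its two oxygens.

With S9 gone, C5 and C4 are the two ends of the chain. No bond forms between atoms that were apart in the reactant. The changes among the carbons are changes of bond order: C2-C8 drops to a single bond, and so does C10-C3. C5-C2 rises to a double bond, as do C8-C10 and C3-C4. The chain has three double bonds, and C8 belongs to the middle one, C8-C10.

The class is one in which one molecule becomes two; the geometries, the harmonic frequencies and the energies all come from one level, B3LYP-D3(BJ)/def2-SVP in the gas phase; for both reaction energies the reactant side's energy is taken off the product side's: a difference between the separate, relaxed molecules of the two sides; free energies are for ideal gases at 298.15 K, each species at 1 atm. This step's reaction energy is 11.7 kcal/mol in electronic energy and -6.2 kcal/mol in free energy: a correction of -17.9 kcal/mol. -15.1 kcal/mol is the entropy term by itself: splitting one molecule into two trades vibration for translation and rotation; beside the entropy term stands -2.8 kcal/mol of zero-point energy and thermal enthalpy. For the 8,144 computed steps of whatever class in which one molecule becomes two, the largest with 24 non-hydrogen atoms, the median correction is -15.1 kcal/mol, four in five from -17.1 kcal/mol to -13.3 kcal/mol; so a step of no known class is estimated by its electronic reaction energy less 15.1 kcal/mol, with 2.0 kcal/mol as the margin. The margin is too narrow for some kinds of splitting, though, which take off about 18 kcal/mol. -18.0 kcal/mol is the median correction of 137 counted steps of this one class; four in five of them lie from -18.7 kcal/mol to -17.6 kcal/mol; this step's own correction lies inside that range. With the class known, take 18.0 kcal/mol off a further step's electronic reaction energy to get the one in free energy, with a margin of 0.7 kcal/mol, as far as that range reaches from the median; the two margins come from how far the corrections scatter; the error of the level itself is in neither. On this step, by the count of molecules alone, 11.7 kcal/mol less 15.1 kcal/mol gives -3.4 kcal/mol, 2.8 kcal/mol from the computed -6.2 kcal/mol: outside the count's margin of 2.0 kcal/mol. Worked with the class's median, 11.7 kcal/mol less 18.0 kcal/mol comes to -6.3 kcal/mol, 0.1 kcal/mol from the computed -6.2 kcal/mol, inside the class's margin of 0.7 kcal/mol; on this step the class's rule is the closer of the two. On the same geometries the more reliable ωB97M-V/def2-TZVP gives this step an electronic reaction energy of +20.5 kcal/mol. In free energy that makes +2.6 kcal/mol, which is uphill, not downhill.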